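`C[C:4](C)=[C:3](N)O.C=[CH:7][O:9]C`

The ring of reacting atoms at the saddle point of this step holds four atoms, C3, C4, C7 and O9, and the reaction as drawn is `C[C:4](C)=[C:3](N)O.C=[CH:7][O:9]C>>C=[CH:7][C:4](C)(C)[C:3](N)(O)[O:9]C`. On the left, C3 carries an amino group and a hydroxyl group and stands in a double bond to C4, which carries two methyl groups. In the second molecule, C7 is the inner carbon of the vinyl group and is bonded to O9, which carries a methyl group. On the right, C7 is bonded to C4 and O9 is bonded to C3, and C3 still carries its amino and hydroxyl groups.

Which bonds change? C7-C4 forms and O9-C3 forms. C7-O9 breaks, and C3-C4 drops to a single bond. All four are sides of that ring. The saddle point and the minima on both sides were optimised at B3LYP-D3(BJ)/def2-SVP, in the gas phase, and each further level named below is a single point on those structures.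

How high does the saddle point stand at the level of its own geometry? Barriers are counted from the separated molecules; unless something else is named they are given in electronic energy, in the gas phase, at B3LYP-D3(BJ)/def2-SVP. The calculation gives a barrier of 39.5 kcal/mol in electronic energy above the separated molecules at B3LYP-D3(BJ)/def2-SVP in the gas phase.

What part does the dispersion term play in that number? At B3LYP-D3(BJ)/def2-SVP, in electronic energy, the D3(BJ) dispersion term lowers the barrier, counted from the separated molecules, by 8.1 kcal/mol. With that term left out, the result is a barrier of 47.6 kcal/mol in electronic energy above the separated molecules at B3LYP/def2-SVP//B3LYP-D3(BJ)/def2-SVP in the gas phase.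

Now a different functional and a different basis set. What does M06-2X/def2-TZVP give on these structures? A single point there yields a barrier of 45.9 kcal/mol in electronic energy above the separated molecules at M06-2X/def2-TZVP//B3LYP-D3(BJ)/def2-SVP in the gas phase. How far is that from the level of the geometry? Set against B3LYP-D3(BJ)/def2-SVP, M06-2X/def2-TZVP//B3LYP-D3(BJ)/def2-SVP raises the barrier, counted from the separated molecules, by 6.4 kcal/mol, both in electronic energy in the gas phase.

One further single point remains. What does it give on these structures? The calculation arrives at a barrier of 42.0 kcal/mol in electronic energy above the separated molecules at ωB97M-V/def2-TZVP//B3LYP-D3(BJ)/def2-SVP in the gas phase. And the distance from the level of the geometry? Set against B3LYP-D3(BJ)/def2-SVP, ωB97M-V/def2-TZVP//B3LYP-D3(BJ)/def2-SVP raises the barrier, counted from the separated molecules, by 2.5 kcal/mol, both in electronic energy in the gas phase.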